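We put the step on the board: `[c:3]1c(C(=O)c2c3ccccc3oc2CC)c(Br)ccc1OC[CH:6]=[CH2:8]>>O=C(c1[c:3]2c(ccc1Br)OC[CH:6][CH2:8]2)c1c2ccccc2oc1CC`. Let us read the neighbourhood of the reacting atoms. C3 is a ring carbon with an unpaired electron and no hydrogen. One ring neighbour of C3 carries the ketone carbonyl, which links on to the ethyl-bearing benzofuran; the other ring neighbour carries the ether oxygen. The bromine stands on the ring carbon beside the ketone-bearing one. A methylene group on the ether oxygen is attached to C6, and C6 is joined to the terminal C8 by a double bond.

As drawn, the step is a closure of a six-membered ring by an aryl radical onto an allyl group.

Which bonds change? C8-C3 forms and closes the ring. C8-C6 turns into a single bond, and in the product the unpaired electron sits on C6. Two questions stand on the board: how far apart are C8 and C3 at the saddle, and how much has C8-C6 stretched there?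

That saddle point has C8-C3 measuring 2.33 Å in the transition state, beside C8-C6 measuring 1.35 Å at the transition state. For comparison we write down C8-C6 measuring 1.32 Å at the reactant end. The other side of the board carries C8-C3 at 1.51 Å at the path's product end and C8-C6 measuring 1.48 Å at the path's product end.

Now we ask how high the climb is, and we fix the convention: the measure is gas-phase electronic energy, from the starting minimum. OrbMol v2 (a neural network potential) provided both energies and geometries. For this ring closure the computation shows a 4.8 kcal/mol barrier. And where does the step finish? We write down a -39.3 kcal/mol reaction energy, from the first minimum to the last. The path began from one starting conformer. The potential was built to copy ωB97M-V/def2-TZVPD.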